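The task is to follow the reaction `[CH2:4]=[N+:2]=[N-:6].COc1ccc(C[C:9]#[CH:8])cc1>>COc1ccc(C[C:9]2=[CH:8][N:6]=[N:2][CH2:4]2)cc1` along its path, from the structures to its barrier and its reaction energy.

Two bonds have to be made, C4-C9 and N6-C8, and no bond is drawn as broken outright. C4-N2 drops to a single bond, and C9-C8 goes from a triple to a double bond. N2-N6 is drawn double on both sides. In the diazo compound, C4 is the methylene carbon, N2 is the central nitrogen with the formal positive charge, and N6 is the terminal nitrogen with the formal negative charge. In the alkyne, C8 is the terminal carbon that carries the hydrogen, and C9 carries the methylene group linking it to the methoxyphenyl ring. That ring and its methoxy group are drawn alike on both sides. C4 forms its new bond to C9 and keeps N2 as a neighbour, and N6 forms its new bond to C8 and keeps N2 as well, so N2 stays between them. The drawn product holds a five-membered ring. Going round it, the atoms are C4, N2, N6, C8 and C9, with C9 still carrying the side chain and C8 still carrying its hydrogen.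

The step drawn here, read from left to right, is a 1,3-dipolar cycloaddition of a diazo compound to an alkyne.

What remains open is the height of the barrier and the place of the transition state on the path. For the energies, what follows is electronic energy at B3LYP-D3(BJ)/def2-SVP in the gas phase, with each barrier counted from the complex of the two partners, wherever nothing else is named. For the bonds, by bond order is meant the Wiberg bond order in the IAO basis, by charge the IAO charge.

Take the atom pairs C4 and C9, and N6 and C8: at 26% of the stretch of the path in which the bonds change, the electronic energy at B3LYP-D3(BJ)/def2-SVP in the gas phase is 18.1 kcal/mol above the complex of the two partners, with C4-C9 at 2.31 Å (bond order 0.24), N6-C8 at 2.39 Å (0.20).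

Where does the transition state lie? 31% of the stretch of the path in which the bonds change lies before the transition state. Is it early or late? Early or late is judged here by the bond orders: on average the two forming bonds have come 27% of their way at the transition state (early under 40%, late over 60%), which makes it early; the place on the way, in per cent of the stretch, is a second measure. How high does it stand? The climb comes out as a barrier of 18.6 kcal/mol at B3LYP-D3(BJ)/def2-SVP in the gas phase, in electronic energy, above the complex of the two partners. Beside it stands a barrier of 21.0 kcal/mol at ωB97M-V/def2-TZVP//B3LYP-D3(BJ)/def2-SVP in the gas phase, in electronic energy, above the complex of the two partners. The path runs in one stage.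

Now the same two pairs of atoms, C4 and C9, N6 and C8, once more: at 96% of the stretch of the path in which the bonds change, the electronic energy at B3LYP-D3(BJ)/def2-SVP in the gas phase is 40.4 kcal/mol below the complex of the two partners, with C4-C9 at 1.51 Å (bond order 1.00), N6-C8 at 1.60 Å (0.98). The path goes on beyond the point at 96% of that stretch: the energy there is still 9.6 kcal/mol above the minimum at the product end of the path. The calculation gives a -50.0 kcal/mol reaction energy at B3LYP-D3(BJ)/def2-SVP in the gas phase, in electronic energy, between the minima at the two ends of the path.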